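`FC(F)(F)O[C@H:8]1[CH2:7][C:3](c2ccccc2)=[N:5]1>>FC(F)(F)O/[CH:8]=[N:5]/[C:3](c1ccccc1)=[CH2:7]`

`COC[C@@H:8]1[CH2:7][C:3](c2ccccc2)=[N:5]1>>COC/[CH:8]=[N:5]/[C:3](c1ccccc1)=[CH2:7]`

The two reactions shown share their class: either one, taken from left to right as drawn, is a four-electron ring opening of a 1-azetine.

The single change between the two structures is the group on C8: the trifluoromethoxy member carries a trifluoromethoxy group there, the methoxymethyl member a methoxymethyl group. On the left-hand side of each reaction stands a four-membered ring of C3, N5, C8 and C7. In that ring C3 bears a phenyl group and is double-bonded to N5, C7 is a methylene carbon between C3 and C8, and C8 bears one hydrogen and the varied group and is single-bonded to N5. On the right-hand side of each reaction stands an open chain that runs C7, C3, N5, C8, with C7 as a terminal methylene carbon and C8 as a chain end with one hydrogen and the varied group. The drawn changes are the same in both reactions. C7-C8 breaks, and the ring is gone. C7-C3 rises to a double bond, N5-C8 rises to a double bond, and C3-N5 drops to a single bond. The varied group stands directly on C8 on both sides, on an atom whose bonds change. In the trifluoromethoxy member the atom attached to C8 is an oxygen, with the trifluoromethyl carbon one atom beyond it. In the methoxymethyl member the atom attached to C8 is a methylene carbon, with the oxygen one atom beyond it and the methyl carbon beyond that.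

Structures are not part of the comparison: reactants and products are those optimised at B3LYP-D3(BJ)/def2-SVP for both levels; only the level changes; the reaction energies stay electronic and in the gas phase; either member's reaction energy is a difference between the reactant and the product, each at its lowest located minimum: right-hand side less left-hand side; which member has the lower, that is the more negative, reaction energy is said only for differences above 1.0 kcal/mol. At B3LYP-D3(BJ)/def2-SVP the trifluoromethoxy member shows a reaction energy of -6.8 kcal/mol, the methoxymethyl member one of -2.4 kcal/mol: a difference of 4.4 kcal/mol, and the trifluoromethoxy member lies lower. The trifluoromethoxy member has a reaction energy of -1.8 kcal/mol at ωB97M-V/def2-TZVP, the methoxymethyl member one of 0.6 kcal/mol, so that the trifluoromethoxy member lies 2.4 kcal/mol lower. On paper, the methoxymethyl member's reaction forwards and the trifluoromethoxy member's backwards add up to an exchange, whose energy is the methoxymethyl member's reaction energy less the trifluoromethoxy member's. From B3LYP-D3(BJ)/def2-SVP to ωB97M-V/def2-TZVP, +5.0 kcal/mol is the shift of the trifluoromethoxy member's reaction energy and +3.0 kcal/mol that of the methoxymethyl member's; with its sign, the difference is +4.4 kcal/mol before and +2.4 kcal/mol after the change, 2.0 kcal/mol apart. From 336 reactions of this class 399 pairs were formed and counted: a pair's difference changes by a median of 0.8 kcal/mol, against 5.2 kcal/mol for a reaction energy alone, both as sizes; in eight pairs out of ten the change is 1.6 kcal/mol or less; a lower member can be named at B3LYP-D3(BJ)/def2-SVP in 308 pairs: at ωB97M-V/def2-TZVP the same member is lower in 261, the other in none, and the call is too close in 47; this pair is part of that count. In the case of one more pair from this class, no correction is applied: the difference at B3LYP-D3(BJ)/def2-SVP is taken over at ωB97M-V/def2-TZVP, and eight times out of ten that misses by 1.6 kcal/mol or less; in 261 of the 308 ranked pairs the lower member stays the same; one reaction energy alone shifts by 5.2 kcal/mol in the median, at least double the 0.8 kcal/mol of a difference; what is measured is the change of level, not the error of either level. The rule, applied to this pair, misses by 2.0 kcal/mol, outside the 1.6 kcal/mol allowed; the trifluoromethoxy member stays the lower member, at B3LYP-D3(BJ)/def2-SVP and at ωB97M-V/def2-TZVP.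

How often such an estimate holds was counted on some computed cases of the class; for further cases it may hold less often.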